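Look at the drawing: `FC(F)(F)[C:1]1=[C:2](C(F)(F)F)[C@:9]2(c3ccccc3Cl)O[C@H:8]1[CH:5]=[CH:3]2>>FC(F)(F)[c:1]1[c:2](C(F)(F)F)[c:9](-c2ccccc2Cl)o[cH:8]1.[CH:3]#[CH:5]`. C9 carries a chlorophenyl ring and the bridging oxygen, C8 carries a hydrogen and that same oxygen, and their neighbours C2 and C1 each bear a trifluoromethyl group. Which bonds must go? C9-C3 breaks and C8-C5 breaks. That frees C3 and C5 as an alkyne and leaves C1, C2, C9, the oxygen and C8 as a furan ring. The step drawn here, read from left to right, is a retro-Diels-Alder loss of an alkyne from a 7-oxanorbornadiene to a furan.

What would you expect from the structures alone? The forecaster argued that loosening the bicyclic framework and gaining the furan ring should favour the loss. The forecaster thought that building a triple bond would be costly, and that the step would not run strongly downhill. It reasoned that the trifluoromethyl groups and the chlorophenyl ring should mildly lower both the barrier and the product energy. The forecaster concluded that the barrier would be the usual one for a furan-forming loss that must build a triple bond, and that the reaction would be mildly uphill in electronic energy.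

Now you need the ground rules: unless something else is named, an energy here is an electronic energy at ωB97M-V/def2-TZVP on geometries from B3LYP-D3(BJ)/def2-SVP in the gas phase, and a barrier is counted from the reactant at its lowest located minimum. How high is the saddle point, then? The calculation gives a barrier of 41.7 kcal/mol in electronic energy above the reactant at its lowest located minimum at ωB97M-V/def2-TZVP//B3LYP-D3(BJ)/def2-SVP in the gas phase. The blind forecast of 33.0 kcal/mol for the barrier in electronic energy above the reactant at its lowest located minimum at ωB97M-V/def2-TZVP//B3LYP-D3(BJ)/def2-SVP in the gas phase was 8.7 kcal/mol too low.

But is that the only number you can call the barrier? Walk up the ladder of energies. Zero-point energy comes on the next rung, with a barrier of 38.8 kcal/mol in electronic energy with zero-point energy above the reactant at its lowest located minimum at ωB97M-V/def2-TZVP//B3LYP-D3(BJ)/def2-SVP in the gas phase. Enthalpy brings a barrier of 39.3 kcal/mol in enthalpy above the reactant at its lowest located minimum at ωB97M-V/def2-TZVP//B3LYP-D3(BJ)/def2-SVP in the gas phase. Free energy then offers a barrier of 38.8 kcal/mol in free energy (harmonic, 1 atm) above the reactant at its lowest located minimum at ωB97M-V/def2-TZVP//B3LYP-D3(BJ)/def2-SVP in the gas phase. Treat the low modes differently and you read a barrier of 38.5 kcal/mol in free energy (low modes after Grimme, 1 atm) above the reactant at its lowest located minimum at ωB97M-V/def2-TZVP//B3LYP-D3(BJ)/def2-SVP in the gas phase.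

What about the standard state? It is the reference concentration or pressure to which every species in a free energy is referred. Switch to the molar standard state and you have a barrier of 38.8 kcal/mol in free energy (harmonic, 1 M) above the reactant at its lowest located minimum at ωB97M-V/def2-TZVP//B3LYP-D3(BJ)/def2-SVP in the gas phase. The other treatment of the low modes, on that same standard state, gives a barrier of 38.5 kcal/mol in free energy (low modes after Grimme, 1 M) above the reactant at its lowest located minimum at ωB97M-V/def2-TZVP//B3LYP-D3(BJ)/def2-SVP in the gas phase.

From where do you count? So far every count has started from the zero named at the outset. The minimum at the reactant end of the path is a starting point of its own, and from there you find a barrier of 38.4 kcal/mol in electronic energy above the minimum at the reactant end of the path at ωB97M-V/def2-TZVP//B3LYP-D3(BJ)/def2-SVP in the gas phase.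

And where does the step lead? The path ends with a reaction energy of 7.2 kcal/mol in electronic energy between the minima at the two ends of the path at ωB97M-V/def2-TZVP//B3LYP-D3(BJ)/def2-SVP in the gas phase. The geometry level reports a reaction energy of 3.3 kcal/mol in electronic energy between the minima at the two ends of the path at B3LYP-D3(BJ)/def2-SVP in the gas phase. The separated molecules show a reaction energy of 14.2 kcal/mol in electronic energy between the separate, relaxed molecules of the two sides at ωB97M-V/def2-TZVP//B3LYP-D3(BJ)/def2-SVP in the gas phase. The blind forecast of 10.0 kcal/mol for the reaction energy in electronic energy between the separate, relaxed molecules of the two sides at ωB97M-V/def2-TZVP//B3LYP-D3(BJ)/def2-SVP in the gas phase was 4.2 kcal/mol too low.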